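A forecaster working blind on this case could see the structures, the bonds that change, the level and the medium, and it could see no number of the calculation. What lay before it was the reaction as drawn, `C[S:3]CCCC#N.FC(F)(F)[C:5](=[O:9])[O:6][OH:1]>>C[S@:3](CCCC#N)=[O:1].FC(F)(F)[C:5]([OH:9])=[O:6]`. The step drawn here, read from left to right, is an oxidation of a sulfide or thiophene at sulfur by a peracid. The barrier is computed for the neutral sulfide and the neutral peracid in the gas phase, so it gives no rate, and this step alone does not show how a sulfide compares with its sulfoxide. Of the two molecules, partner A is `C[S:3]CCCC#N`, which bears S3, and partner B is `[O:9]=[C:5]([O:6][OH:1])C(F)(F)F`, which bears O1, C5, O6, H1 and O9.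

Reading the drawing atom by atom, S3 carries a methyl group and a chain that ends in the cyano group. In partner B, O1 carries H1 and is joined to O6, and O6 is joined to C5, which also carries O9 and the trifluoromethyl group. In the same step S3-O1 forms, O1-O6 breaks, O1-H1 breaks and H1-O9 forms. C5-O9 drops to a single bond and O6-C5 rises to a double bond. H1 ends on O9, and O1 ends on S3. The right side shows a sulfoxide in which S3 carries O1 as a double bond, and an acid in which C5 carries O6 as a double bond and O9 carries the former H1. The methyl group, the chain, the cyano group and the trifluoromethyl group are drawn alike on both sides.

The forecaster reasoned that S3 should act as a good, soft nucleophile and attack O1. The forecaster judged that the cyano group should reduce the electron density at S3 only slightly. It argued that the trifluoromethyl group should make O1 more electrophilic and the departing fragment better stabilized. It reasoned that an electron-poor peracid meeting an electron-rich sulfide should face a low barrier above the separated molecules. The forecaster expected a strongly exothermic step, with a weak oxygen-oxygen bond given up for a strong sulfur-oxygen bond. It inferred that the transition state should be early and should resemble the reactants. S3-O1 should still be long at that point. H1 should still sit on O1, and the forecaster expected only a weak contact from H1 to O9.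

The energies can be taken up next, and the geometry after them. For these energies, unless something else is named, an energy here is an electronic energy at M06-2X/def2-TZVP on geometries from B3LYP-D3(BJ)/def2-SVP in the gas phase and a barrier is counted from the separated molecules. Between the two sides of the reaction the calculation places a -47.8 kcal/mol reaction energy between the separate, relaxed molecules of the two sides, in electronic energy at M06-2X/def2-TZVP//B3LYP-D3(BJ)/def2-SVP in the gas phase. How high does the saddle point stand? Keeping the structures of the saddle point and of the minima on both sides as B3LYP-D3(BJ)/def2-SVP gave them, the barrier in electronic energy above the separated molecules in the gas phase is 7.4 kcal/mol at M06-2X/6-311+G(d,p), 5.2 kcal/mol at ωB97X-D/6-311+G(d,p), 7.6 kcal/mol at ωB97X-D/def2-SVP and 10.5 kcal/mol at M06-2X/def2-TZVP. The blind forecast of 7.5 kcal/mol for the barrier in electronic energy above the separated molecules at M06-2X/def2-TZVP//B3LYP-D3(BJ)/def2-SVP in the gas phase lies 3.0 kcal/mol under the calculated value.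

What does each partner pay to take up its shape at the saddle point? The electronic distortion energy of partner A at B3LYP-D3(BJ)/def2-SVP in the gas phase, 1.8 kcal/mol, is smaller than that of partner B, 16.7 kcal/mol. Once distorted, the two partners meet with an electronic interaction energy of -20.3 kcal/mol between the two distorted partners at the transition state at B3LYP-D3(BJ)/def2-SVP in the gas phase. The frontier orbitals of the pair include the HOMO of partner A at -6.2 eV at B3LYP-D3(BJ)/def2-SVP and the LUMO of partner B at -1.7 eV at B3LYP-D3(BJ)/def2-SVP. The gap from the HOMO of partner A to the LUMO of partner B at B3LYP-D3(BJ)/def2-SVP, 4.5 eV, is smaller than the gap from the HOMO of partner B to the LUMO of partner A at B3LYP-D3(BJ)/def2-SVP, 9.1 eV.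

Charges and bond orders need a convention, and here charges are IAO charges and bond orders are Wiberg bond orders in the IAO basis, at B3LYP-D3(BJ)/def2-SVP. How much charge passes between the partners? Partner A has given up 0.36 e of charge at the transition state, and partner B has taken up 0.36 e of charge at the transition state. The sulfur atom carries a charge of 0.11 e on S3 at the reactant end of the path and a charge of 0.32 e on S3 at the transition state. The oxygen in transfer carries a charge of -0.33 e on O1 at the reactant end of the path and a charge of -0.41 e on O1 at the transition state. The oxygen that stays with the acid fragment carries a charge of -0.16 e on O6 at the reactant end of the path and a charge of -0.28 e on O6 at the transition state.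

The next question is the geometry of the saddle point, bond by bond. The optimised structure has S3-O1 measuring 2.28 Å. The forecast of 2.05 Å for S3-O1 is 0.23 Å shorter than the calculated value. The contact from the migrating hydrogen to the carbonyl oxygen appears as H1-O9 measuring 1.83 Å. The forecast of 1.80 Å for H1-O9 is 0.03 Å shorter than the calculated value and counts as a hit. The hydrogen's original bond has O1-H1 measuring 1.00 Å at the reactant end of the path and O1-H1 measuring 0.99 Å at the transition state. The peroxide bond has O1-O6 measuring 1.43 Å at the reactant end of the path and O1-O6 measuring 1.73 Å at the transition state.

The last question is how far the changing bonds have come along the path. The two bonds being made carry a bond order of 0.35 for S3-O1 and a bond order of 0.09 for H1-O9. The two bonds being broken carry a bond order of 0.77 for O1-H1 and a bond order of 0.60 for O1-O6. On the scale from reactants to products, S3-O1 has covered 28% of the way to its product bond order, and H1-O9 has covered 13% of the way to its product bond order. For the bonds being broken, O1-H1 has covered -6% of the way to its product bond order, and O1-O6 has covered 38% of the way to its product bond order. Along the path the bonds change in one stage, with a synchronicity of 0.46 at the transition state. Along the path S3-O1 changes before H1-O9. On average the four forming and breaking bonds stand at 18% of their change in bond order at the transition state. The blind forecast that the transition state would be early holds: the transition state is early. M06-2X/def2-TZVP puts this step's barrier too high: on the same geometries ωB97M-V/def2-TZVP gives 7.9 kcal/mol.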